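What can be read off the drawing before any number is asked for? The reactant is `C[C@@H](O)[C@](N)(O)C(=O)O`, with labels `C[C@@H:2](O)[C@:7](N)(O)[C:3](=O)O`. C2 carries a methyl group, a hydroxy group and the hydrogen H2. Its neighbour C7 carries an amino group, a hydroxy group and the carboxyl carbon C3. The products are `C/[C:2](O)=[C:7](\N)O` and `O=[CH:3]O`. Three things have to happen. C2-H2 breaks. C7-C3 breaks. C3-H2 forms. The bond C7-C2 rises to a double bond, as the drawn product shows. The reacting atoms C2, H2, C3 and C7 form a ring of four atoms at the transition state.

What would one make of this from the drawing alone? The forecaster reasoned that passing a hydrogen between two carbons in so small a ring should be costly. It reasoned that the amino and hydroxy groups on C7 would stabilise positive character growing there as the carboxyl carbon departs. The forecaster thought that the carboxyl group could take up negative character at C3 through its carbonyl oxygen. From this the forecaster concluded that the carbon-carbon cleavage would come first and that the hydrogen would swing over afterwards. It therefore expected a path in two distinguishable stages through one saddle point. The forecaster pictured the saddle point around the middle of the coordinate, and it expected the hydrogen transfer to set the cost there.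

Each of these claims needs its own check. Two conventions have to be fixed beforehand. For the energies, the level is B3LYP-D3(BJ)/def2-SVP in the gas phase and the energies are given in electronic energy, unless something else is named; a barrier is counted from the minimum at the reactant end of the path. For the bonds, by bond order is meant the Wiberg bond order in the IAO basis.

Where do the hydrogen and the carboxyl carbon stand near the top of the path? The thing to look at is H2 between its two carbons, and beside it the bond that ties C3 to C7: 26% into the stretch of the path in which the bonds change, the electronic energy at B3LYP-D3(BJ)/def2-SVP in the gas phase stands at 61.1 kcal/mol above the minimum at the reactant end of the path; C3-H2 is 1.28 Å long (bond order 0.61), C2-H2 is 1.76 Å long (0.22), C7-C3 is 1.56 Å long (0.86).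

How do the two bonds to H2 relate to each other? Along the path C2-H2 and C3-H2 change together. On the sequence of hydrogen loss and carbon-carbon cleavage: the blind forecast that C7-C3 would change before C2-H2 along the path does not hold: along the path C2-H2 changes before C7-C3.

How high is the top itself? The climb comes out as a 61.2 kcal/mol barrier in electronic energy above the minimum at the reactant end of the path at B3LYP-D3(BJ)/def2-SVP in the gas phase. A second energy on the same geometry yields a 65.0 kcal/mol barrier in electronic energy above the minimum at the reactant end of the path at ωB97M-V/def2-TZVP//B3LYP-D3(BJ)/def2-SVP in the gas phase. Set against that height, the blind forecast of 46.0 kcal/mol for the barrier in electronic energy above the minimum at the reactant end of the path at B3LYP-D3(BJ)/def2-SVP in the gas phase lies 15.2 kcal/mol under the calculated value.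

Where along the bond changes does the saddle point belong? The blind forecast that the transition state would be central holds: judged by how far the bond changes have come, the transition state is central.

What remains to be done beyond the top? The bond to watch now is the one between C7 and the departing carboxyl carbon, with H2 already to be sought at its new partner. In the calculation, 76% into the stretch of the path in which the bonds change, the electronic energy at B3LYP-D3(BJ)/def2-SVP in the gas phase stands at 38.4 kcal/mol above the minimum at the reactant end of the path; C3-H2 is 1.11 Å long (bond order 0.89), C2-H2 is 2.36 Å long (0.00), C7-C3 is 2.00 Å long (0.36).

One question is left, that of how the path is divided. As to its shape, the blind forecast that the path would run in two stages does not hold: the path has a single stage.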